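In `C#[C:8][O:4][C:6](=O)[O:9]C>>C#[C:8][O:9]C.O=[C:6]=[O:4]`, one bond has to be made, O9-C8, and two have to be broken, O4-C8 and C6-O9. What is called its class here: steps of two public data sets, computed anew, whose bonds form, break and change in order between the same elements and in the same pattern as this one's. The reactant is methyl ethynyl carbonate, a single open-chain molecule with no ring as drawn and no formal charge on any atom. Its centre is the carbonate carbon C6, which carries three oxygen atoms: an unlabelled carbonyl oxygen, the bridging oxygen O4 and the methoxy oxygen O9. O4 links C6 to C8, the inner carbon of a terminal alkyne. Besides O4, C8 bears only the triple bond to the unlabelled end carbon, which carries one hydrogen. Besides C6, O9 bears a methyl group. As drawn, the reacting atoms make up the open chain C8, O4, C6, O9, and the atoms at its two ends are the pair joined by the new bond. At the saddle point the reacting atoms C8, O4, C6 and O9 form a ring of four atoms. The triple bond, the methyl group and the carbonyl oxygen stand on no list of changing bonds, and no hydrogen changes its partner. One molecule gives two. In the new ether, methoxyacetylene, C8 bears O9 in place of O4, and O9 bears C8 and the methyl group. The second product is carbon dioxide: C6-O4 rises to a double bond, and C6 now bears two double bonds to oxygen and nothing else. Both barriers are electronic energies in the gas phase, counted from the minimum at the reactant end of the path, on geometries from B3LYP-D3(BJ)/def2-SVP. At M06-2X/def2-TZVP this step's barrier is 64.6 kcal/mol, at ωB97M-V/def2-TZVP 60.8 kcal/mol: a move by -3.8 kcal/mol. For that change the class's median is -3.6 kcal/mol over 112 steps computed alike; eight of ten lie between -5.0 kcal/mol and -2.8 kcal/mol; this step lies inside that span. What to allow for on a next step of this class computed alike: 1.4 kcal/mol around the barrier at M06-2X/def2-TZVP with the class's median added, as in eight of ten or more of these steps. For this step too the sum came within the allowance: 61.0 kcal/mol, 0.2 kcal/mol from its barrier at ωB97M-V/def2-TZVP; without the median added the miss is 3.8 kcal/mol; this step is one of the 112 steps counted.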